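The first thought on seeing the structures goes to the ring on the left of the arrow: `C[n:1]1[n:8][n:5][c:9](-c2ccc(-c3cc(F)cc(F)c3)o2)[n:3]1>>C[N-:1][N+:3]#[C:9]c1ccc(-c2cc(F)cc(F)c2)o1.[N:8]#[N:5]`. As drawn, from left to right, this step is a loss of dinitrogen from a 2,5-disubstituted tetrazole to a nitrile imine. The ring holds five atoms in the sequence N1, N8, N5, C9, N3, and N3 closes it by its bond to N1. The methyl group stands on N1, and C9 carries a furan ring that in turn bears a difluorophenyl group. On the right of the arrow, N8 and N5 have left as dinitrogen, joined by a triple bond. The remaining chain has a formal negative charge on N1 and a formal positive charge on N3, and N3 is joined to C9 by a triple bond. In the drawing, C9-N5 and N1-N8 break.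

The forecaster reasoned that the stabilisation of the intact ring must be given up. It thought that the nitrile imine would be a high-energy species. Conjugation with the furan ring and the difluorophenyl group beyond it was thought to soothe that species only in part. The methyl group on N1 was expected to give little help. The forecaster argued that the strong new triple bond and the entropy of releasing dinitrogen should offset part of the cost. From that balance the forecaster inferred a figure for the barrier of a thermal fragmentation. The forecaster mistook C9-N5 for the weaker of the two breaking bonds, which in such a tetrazole is the nitrogen-nitrogen bond, N1-N8. It thought that C9-N5 would already be polarised toward the departing nitrogen. C9-N5 was therefore expected to stretch further at the transition state, while N1-N8 should lag behind. The forecaster reasoned that an endothermic step needing much reorganisation before dinitrogen can depart should have a central transition state.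

The computed path comes next. Unless something else is named, an energy here is a free energy (harmonic, 1 atm) at ωB97X-D/def2-TZVP on geometries from B3LYP-D3(BJ)/def2-SVP in the gas phase, and a barrier is counted from the minimum at the reactant end of the path. The path runs in one stage, and the saddle point between the two ends carries a single imaginary frequency of 429i cm-1. For the climb to this saddle point the calculation gives a barrier in free energy (harmonic, 1 atm) above the minimum at the reactant end of the path at ωB97X-D/def2-TZVP//B3LYP-D3(BJ)/def2-SVP in the gas phase that comes to 47.3 kcal/mol. The blind forecast of 42.0 kcal/mol for the barrier in free energy (harmonic, 1 atm) above the minimum at the reactant end of the path at ωB97X-D/def2-TZVP//B3LYP-D3(BJ)/def2-SVP in the gas phase came out 5.3 kcal/mol too low. With the two fragments reached, the path arrives at a reaction energy in free energy (harmonic, 1 atm) between the minima at the two ends of the path at ωB97X-D/def2-TZVP//B3LYP-D3(BJ)/def2-SVP in the gas phase that comes to 13.9 kcal/mol.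

The geometry of the saddle point is the next question, and the ring bonds drawn as breaking are the place to look. The bond between the ring carbon and its nitrogen neighbour starts with C9-N5 at 1.36 Å at the reactant end of the path, and the optimised saddle point has C9-N5 at 1.81 Å at the transition state. The forecast of 2.02 Å for C9-N5 came out 0.21 Å too long. The nitrogen-nitrogen bond on the methyl side of the ring starts with N1-N8 at 1.33 Å at the reactant end of the path, and the saddle point has N1-N8 at 2.11 Å at the transition state. The forecast of 1.75 Å for N1-N8 came out 0.36 Å too short.

Lengths leave the electrons out of view. Bond orders are Wiberg bond orders in the IAO basis and charges are IAO charges, at B3LYP-D3(BJ)/def2-SVP. At the saddle point, the bond order of N1-N8 at the transition state, 0.36, is smaller than that of C9-N5, 0.52. Among the bonds that stay within the fragments stand a C9-N3 bond order of 1.81 at the transition state, an N8-N5 bond order of 2.49 and an N3-N1 bond order of 1.44. The atom bearing the methyl group goes from 0.15 e on N1 at the reactant end of the path to -0.15 e on N1 at the transition state. Its ring neighbour in the departing pair goes from -0.10 e on N8 at the reactant end of the path to -0.05 e on N8 at the transition state.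

The last question concerns the motion across the saddle point and the distance travelled by each breaking bond. Of the stretching of the two breaking bonds in the imaginary mode, C9-N5 makes up 78%. C9-N5 stands at 61% of its change in bond order at the transition state, and N1-N8 stands at 73% of its change in bond order. The two breaking bonds have made 67% of their change in bond order on average. The blind forecast that the transition state would be central does not hold: the saddle point is late.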